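What is the barrier of the step `C/[CH:1]=[CH:3]\[CH:5]=[CH2:7].C1COC([CH:9]=[O:4])O1>>C[C@@H:1]1[CH:3]=[CH:5][CH2:7][C@H:9](C2OCCO2)[O:4]1`, and how does that number depend on the kind of energy and on the point from which it is counted? In the diene, C1 carries a methyl group, cis across the C1-C3 double bond, while C7 is an unsubstituted methylene end. C3 and C5 stand between these two ends. In the other molecule, C9 is the aldehyde carbon and carries a five-membered cyclic acetal through the acetal carbon, and O4 is the aldehyde oxygen. C7-C9 forms and C1-O4 forms, closing a six-membered ring. C9-O4 drops to a single bond, C3-C1 drops to a single bond, and C7-C5 drops to a single bond, while C5-C3 rises to a double bond.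

As drawn, from left to right, this step is a hetero-Diels-Alder reaction of a diene with a heterodienophile.

The forecaster reasoned that the cis methyl group on C1 would raise the cost of reaching the transition state. It judged the carbonyl only modestly activated by the acetal ring. From the structures one would expect a barrier above that of an all-carbon cycloaddition. The forecaster expected a decidedly negative reaction energy because two pi bonds would give way to two single bonds. Lost conjugation should pay back part of that gain.

Energies are given in electronic energy at ωB97M-V/def2-TZVP//B3LYP-D3(BJ)/def2-SVP in the gas phase and a barrier is counted from the separated molecules, unless something else is named. The calculation assigns the saddle point a barrier of 22.9 kcal/mol at ωB97M-V/def2-TZVP//B3LYP-D3(BJ)/def2-SVP in the gas phase, in electronic energy, above the separated molecules. The blind forecast of 29.0 kcal/mol for the barrier in electronic energy above the separated molecules at ωB97M-V/def2-TZVP//B3LYP-D3(BJ)/def2-SVP in the gas phase came out 6.1 kcal/mol too high.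

Zero-point energy is the vibrational energy that a molecule keeps even in its lowest vibrational state. With this term included, the step has a barrier of 25.1 kcal/mol at ωB97M-V/def2-TZVP//B3LYP-D3(BJ)/def2-SVP in the gas phase, in electronic energy with zero-point energy, above the separated molecules. Enthalpy comes next, with a barrier of 24.0 kcal/mol at ωB97M-V/def2-TZVP//B3LYP-D3(BJ)/def2-SVP in the gas phase, in enthalpy, above the separated molecules. The step to free energy leads to a barrier of 38.8 kcal/mol at ωB97M-V/def2-TZVP//B3LYP-D3(BJ)/def2-SVP in the gas phase, in free energy (harmonic, 1 atm), above the separated molecules. Treating the low modes differently gives a barrier of 39.3 kcal/mol at ωB97M-V/def2-TZVP//B3LYP-D3(BJ)/def2-SVP in the gas phase, in free energy (low modes after Grimme, 1 atm), above the separated molecules. A change of standard state gives a barrier of 36.9 kcal/mol at ωB97M-V/def2-TZVP//B3LYP-D3(BJ)/def2-SVP in the gas phase, in free energy (harmonic, 1 M), above the separated molecules. With both changes in place, the saddle point stands at a barrier of 37.4 kcal/mol at ωB97M-V/def2-TZVP//B3LYP-D3(BJ)/def2-SVP in the gas phase, in free energy (low modes after Grimme, 1 M), above the separated molecules.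

The count may also start from the complex that the two partners form. From that zero the saddle point stands at a barrier of 24.6 kcal/mol at ωB97M-V/def2-TZVP//B3LYP-D3(BJ)/def2-SVP in the gas phase, in electronic energy, above the complex of the two partners. The corresponding free-energy count is a barrier of 27.7 kcal/mol at ωB97M-V/def2-TZVP//B3LYP-D3(BJ)/def2-SVP in the gas phase, in free energy (low modes after Grimme, 1 M), above the complex of the two partners. How far apart do the two zeros lie? Counted from the complex of the two partners the barrier in electronic energy at B3LYP-D3(BJ)/def2-SVP in the gas phase is 4.1 kcal/mol higher than counted from the separated molecules. One caution: in a basis of this size each partner borrows the other's basis functions once the two are close, which lowers the complex and the transition state by a few kcal/mol against the separated molecules (basis-set superposition).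

The last question is where the step leads. The step has a reaction energy of -33.3 kcal/mol at ωB97M-V/def2-TZVP//B3LYP-D3(BJ)/def2-SVP in the gas phase, in electronic energy, between the minima at the two ends of the path. It also has a reaction energy of -30.1 kcal/mol at B3LYP-D3(BJ)/def2-SVP in the gas phase, in electronic energy, between the minima at the two ends of the path. It further has a reaction energy of -35.0 kcal/mol at ωB97M-V/def2-TZVP//B3LYP-D3(BJ)/def2-SVP in the gas phase, in electronic energy, between the separate, relaxed molecules of the two sides. The blind forecast of -22.0 kcal/mol for the reaction energy in electronic energy between the separate, relaxed molecules of the two sides at ωB97M-V/def2-TZVP//B3LYP-D3(BJ)/def2-SVP in the gas phase came out 13.0 kcal/mol too high.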